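Bonds to account for in `COC(=O)[c:5]1c(=O)o[cH:6][cH:7][cH:8]1.CCS[CH:2]=[CH2:4]>>CCS[C@@H:2]1[C@@H:6]2OC(=O)[C@@:5](C(=O)OC)([CH:8]=[CH:7]2)[CH2:4]1`: C5-C4 and C6-C2 form, and no bond breaks outright. The step drawn here, read from left to right, is a Diels-Alder reaction of a 2-pyrone with an alkene.

The pyrone is `COC(=O)[c:5]1c(=O)o[cH:6][cH:7][cH:8]1`, a ring made of C5, C8, C7, C6, the ring oxygen and the lactone carbonyl carbon. That carbonyl carbon sits between C5 and the ring oxygen, and the ring oxygen is bonded to C6. C5 carries the methyl ester group and no hydrogen, while C6, C7 and C8 carry one hydrogen each. Read with C5-C8 and C7-C6 as its double bonds, the ring holds a chain of four carbons, C5, C8, C7 and C6, with C5 and C6 as its ends.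

The alkene is `CCS[CH:2]=[CH2:4]`, with C4-C2 as its double bond. C2 carries one hydrogen and the sulfur of an ethylthio group, and C4 is a methylene end.

The pairing as drawn joins the methylene end C4 to C5 and the sulfur-bearing C2 to C6. C4-C2, C5-C8 and C7-C6 each drop to a single bond, and C8-C7 rises to a double bond.

New in the product `CCS[C@H:2]1[CH2:4][C@:5]2(C(=O)OC)[CH:8]=[CH:7][C@H:6]1OC2=O` is a carbon ring of C5, C4, C2, C6, C7 and C8, with its one double bond at C8-C7. The lactone link stays in place between C5 and C6, so the product is bicyclic with these two atoms as bridgeheads. C5 now bears the ester group, the lactone carbonyl carbon, C4 and C8. C6 bears the ring oxygen, C2, C7 and its hydrogen, and C2 bears the ethylthio group, C4, C6 and its hydrogen.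

Electronic energies in the gas phase, barriers from the separated molecules; both levels on geometries from B3LYP-D3(BJ)/def2-SVP. 16.5 kcal/mol at B3LYP-D3(BJ)/def2-SVP, 21.1 kcal/mol at ωB97M-V/def2-TZVP: this step's barrier moves by +4.6 kcal/mol between the two. The 31 steps of its class computed alike show +4.8 kcal/mol in the median for that change, eight of ten between +3.9 kcal/mol and +6.6 kcal/mol: this step lies inside that span. For a next step of this class computed alike: add the class's median to the barrier at B3LYP-D3(BJ)/def2-SVP and allow for 1.8 kcal/mol: so near the sum came to the barrier at ωB97M-V/def2-TZVP in eight of ten or more of these steps. Tried on this step: 21.3 kcal/mol expected, 21.1 kcal/mol found at ωB97M-V/def2-TZVP: off by 0.2 kcal/mol, inside the allowance.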